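As drawn in `[N-:8]=[N+:6]=[O:4].CC[CH:5]=[C:2](C)C>>CC[C@H:5]1[O:4][N:6]=[N:8][C:2]1(C)C`, C2 carries two methyl groups, C5 carries an ethyl group and a hydrogen, and O4 and N8 are the two ends of a three-atom chain with N6 at its centre.

As drawn, from left to right, this step is a 1,3-dipolar cycloaddition of nitrous oxide to an alkene.

What are the molecules on the two sides? On the left stand nitrous oxide, with a positive formal charge on N6 and a negative one on N8, and an alkene with its double bond between C2 and C5. On the right stands one molecule, a five-membered ring of O4, N6, N8, C2 and C5 with no formal charge.

Which bonds are new on the product side? O4-C5 and N8-C2 are new, each joining an end of the chain to a carbon of the alkene.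

Which bonds are gone? None is lost outright: C5-C2 drops to a single bond, and O4-N6 drops to a single bond.

What does the product drawing add at the reacting atoms? C5 is drawn as a stereocentre with one configuration.

Electronic energies in the gas phase are used throughout; a reaction energy is the difference between the separate, relaxed molecules of the two sides; the two levels differ in how the energy is computed, not in the structures: the geometries are those of B3LYP-D3(BJ)/def2-SVP.

From B3LYP-D3(BJ)/def2-SVP to B3LYP-D3(BJ)/def2-TZVP this step's reaction energy goes from -9.9 kcal/mol to -5.8 kcal/mol; that is a shift of +4.1 kcal/mol.

Over 284 counted steps of this class, the shift has a median of +4.0 kcal/mol, eight of ten from +3.4 kcal/mol to +4.7 kcal/mol; this step, one of those counted, lies inside that span.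

On a further step of the class, the class's rule gives that step's reaction energy at B3LYP-D3(BJ)/def2-TZVP as the one at B3LYP-D3(BJ)/def2-SVP plus 4.0 kcal/mol, with a margin of 0.7 kcal/mol, as far as that span reaches from the median; the margin is on the shift between the two levels alone, not on how accurate either level is.

This step by the rule: -9.9 kcal/mol plus 4.0 kcal/mol comes to -5.9 kcal/mol; the value computed at B3LYP-D3(BJ)/def2-TZVP is -5.8 kcal/mol; the two values lie 0.1 kcal/mol apart, inside the margin; if the 4.0 kcal/mol is left out, the gap comes to 4.1 kcal/mol. On the same geometries the more reliable ωB97M-V/def2-TZVP gives this step a reaction energy of -15.4 kcal/mol.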